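Which groups sit on or next to the reacting atoms in `C[CH2:8][OH:7].COC[N:4]=[CH2:6]>>C[CH:8]=[O:7].COC[NH:4][CH3:6]`?

The step drawn here, read from left to right, is an uncatalysed transfer of two hydrogens from an alcohol to an imine.

In the alcohol `C[CH2:8][OH:7]`, which is ethanol, C8 bears a methyl group, a further hydrogen, H8 and O7, and O7 bears H7. In the imine `[CH2:6]=[N:4]COC`, N4 bears a methoxymethyl group and is double-bonded to C6, a methylene end.

What does each molecule become? Ethanol becomes the aldehyde `C[CH:8]=[O:7]`, acetaldehyde, with C8 as its carbonyl carbon. The imine becomes the amine `[CH3:6][NH:4]COC`, in which N4 bears the former H7 and C6 is a methyl group.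

Which bonds are new, and which are gone? H8-C6 forms and H7-N4 forms. H8-C8 breaks and O7-H7 breaks. H8 passes from C8 to C6, and H7 passes from O7 to N4. C8-O7 rises to a double bond, and C6-N4 drops to a single bond.

Reaction energies are differences between the separate, relaxed molecules of the two sides; the comparison is of electronic energies in the gas phase; both levels are run on one set of geometries, from B3LYP-D3(BJ)/def2-SVP.

This step's reaction energy reads -9.7 kcal/mol at M06-2X/def2-TZVP and -11.1 kcal/mol at ωB97M-V/def2-TZVP, a shift of -1.4 kcal/mol.

For this class (188 counted steps), shifts run from -1.6 kcal/mol to -0.9 kcal/mol in eight cases of ten, with a median of -1.2 kcal/mol; this step, one of those counted, lies inside that span.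

On a further step of the class, the estimate of the reaction energy at ωB97M-V/def2-TZVP is the value at M06-2X/def2-TZVP less 1.2 kcal/mol, usually to within 0.4 kcal/mol, that span's farthest reach from its median; the margin is on the shift between the two levels alone, not on how accurate either level is.

Worked on this step, -9.7 kcal/mol less 1.2 kcal/mol makes -10.9 kcal/mol; the value computed at ωB97M-V/def2-TZVP is -11.1 kcal/mol, a gap of 0.2 kcal/mol, inside the margin; without the median shift the two values lie 1.4 kcal/mol apart.

How often such an estimate holds was counted on some computed cases of the class; for further cases it may hold less often.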